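`COc1ccc([C:3]#[N+:4][N-:5][C:1](C(F)(F)F)=[CH2:7])cc1`

We have one bond to make here, C3-C7, and none to break outright, in `COc1ccc([C:3]#[N+:4][N-:5][C:1](C(F)(F)F)=[CH2:7])cc1>>COc1ccc([C:3]2=[N:4][N:5]=[C:1](C(F)(F)F)[CH2:7]2)cc1`. The step drawn here, read from left to right, is a 1,5-electrocyclisation of an N-vinyl nitrile imine.

Let us read the left side along the chain, atom by atom. C3 carries an aryl ring with a methoxy group on it, and C3 is drawn triple to N4. N4 bears the formal plus charge, and its neighbour N5 bears the formal minus charge. N5 is joined by a single bond to C1. C1 carries the trifluoromethyl group and is drawn double to C7, a methylene end with its two hydrogens. C3 and C7 are thus the two ends of a chain of five atoms, so the new bond closes a ring.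

Now the right side, going round that ring. C3 is drawn double to N4, N4 single to N5, N5 double to C1, C1 single to C7, and C7 single to C3. That is a five-membered ring, and both formal charges are gone from the drawing. C3 keeps its aryl ring, C1 keeps its trifluoromethyl group, and C7 keeps its two hydrogens. Comparing the two drawings, C1-C7 drops to a single bond, N5-C1 rises to a double bond, and C3-N4 goes from a triple to a double bond.

We need two conventions on the board. By bond order is meant the Wiberg bond order in the IAO basis. What follows is electronic energy at B3LYP-D3(BJ)/def2-SVP in the gas phase, with each barrier counted from the minimum at the reactant end of the path, wherever nothing else is named.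

Our eyes go to C3 and C7, the atoms of the new bond. At 24% of the stretch of the path in which the bonds change, the electronic energy at B3LYP-D3(BJ)/def2-SVP in the gas phase is 17.1 kcal/mol above the minimum at the reactant end of the path, with C3-C7 at 2.47 Å (bond order 0.25).

Where does the transition state lie? The transition state is reached at 33% of the stretch of the path in which the bonds change.

How high is that saddle point? The calculation finds a 17.9 kcal/mol barrier at B3LYP-D3(BJ)/def2-SVP in the gas phase, in electronic energy, above the minimum at the reactant end of the path. Beside it stands a 14.8 kcal/mol barrier at ωB97M-V/def2-TZVP//B3LYP-D3(BJ)/def2-SVP in the gas phase, in electronic energy, above the minimum at the reactant end of the path.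

Is this transition state early or late? Early or late is judged here by the bond order: the forming bond has come 28% of its way at the transition state (early under 40%, late over 60%), which makes it early; the place on the way, in per cent of the stretch, is a second measure.

At which place on the stretch does C3-C7 stand midway in its change? C3-C7 is half changed at 50% of the stretch of the path in which the bonds change.

We look at C3 and C7 once more, on the other side of the transition state. At 97% of the stretch of the path in which the bonds change, the electronic energy at B3LYP-D3(BJ)/def2-SVP in the gas phase is 18.5 kcal/mol below the minimum at the reactant end of the path, with C3-C7 at 1.66 Å (bond order 0.95). At 97% of that stretch the path is not yet at its end: the energy there lies 18.7 kcal/mol above the minimum at the product end of the path. For the whole step we have a -37.2 kcal/mol reaction energy at B3LYP-D3(BJ)/def2-SVP in the gas phase, in electronic energy, between the minima at the two ends of the path. This step's reaction energy is better taken from ωB97M-V/def2-TZVP, which on the same geometries gives -47.1 kcal/mol.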